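On seeing the structures, the forecaster thought about the two ends of the diazo unit. We put the step on the board: `c1ccc([CH:9]=[N+:2]=[N-:5])cc1.c1cc([C:4]#[CH:3])ccn1>>c1ccc([C@@H:9]2[N:2]=[N:5][CH:3]=[C:4]2c2ccncc2)cc1`. The step drawn here, read from left to right, is a 1,3-dipolar cycloaddition of a diazo compound to an alkyne. Partner A is `[N-:5]=[N+:2]=[CH:9]c1ccccc1`, which bears N2, N5 and C9, and partner B is `[CH:3]#[C:4]c1ccncc1`, which bears C3 and C4.

Let us read the drawing slowly before we touch any number. C9 carries the phenyl ring and one hydrogen, C4 carries the pyridine ring, and C3 carries one hydrogen. Two bonds form, C9-C4 and N5-C3, and a ring of five atoms closes, with C9, N2, N5, C3 and C4 as its members. C9-N2 is drawn double in partner A and single in the product, and C4-C3 is drawn triple in partner B and double in the product.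

The forecaster reasoned that C9 would be the nucleophilic end of the dipole and N5 the electrophilic end. It reasoned that the highest occupied orbital of partner A would be large at C9 and, probably mistakenly, that the lowest unoccupied orbital of partner B would be large at C4; the electron-poor pyridine ring should instead make that orbital larger at the terminal carbon, C3. On the forecaster's premise, C9-C4 should be the shorter of the two forming bonds at the transition state, and N5-C3 should be the longer one. The forecaster reasoned that a strongly exothermic step should have an early transition state with long forming bonds. It reasoned that the phenyl ring would raise the barrier by stabilising partner A and that the pyridine ring would lower it by activating partner B. It assumed that bending the linear alkyne would add a further cost.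

Now we open the calculation and begin with the geometry of the saddle point. The optimised structure has C9-C4 at 2.32 Å at the transition state, and the forecast of 2.25 Å for C9-C4 proved 0.07 Å too short, which counts as a hit. The other forming bond comes in with N5-C3 at 2.13 Å, and the forecast of 2.55 Å for N5-C3 proved 0.42 Å too long. Where do these bonds end up? The path closes with C9-C4 at 1.50 Å at the product end of the path and N5-C3 at 1.42 Å.

How far have the bonds come at the saddle point? By bond order is meant the Wiberg bond order in the IAO basis, by charge the IAO charge, at B3LYP-D3(BJ)/def2-SVP. We count a bond order of 0.26 for C9-C4 at the transition state and a bond order of 0.34 for N5-C3. Some older bonds of the two partners appear with a bond order of 1.28 for C9-N2, a bond order of 2.48 for C4-C3 and a bond order of 2.25 for N5-N2. In terms of progress, C9-C4 has made 25% of its change in bond order, and N5-C3 has made 30% of its change in bond order. The two forming bonds have made 28% of their change in bond order on average. The blind forecast that the transition state would be early holds: the transition state is early.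

Now we need energies, and we fix the footing for them. Energies are given in electronic energy at ωB97X-D/def2-TZVP//B3LYP-D3(BJ)/def2-SVP in the gas phase and a barrier is counted from the separated molecules, unless something else is named. Over the whole step the calculation has a -52.0 kcal/mol reaction energy between the separate, relaxed molecules of the two sides, in electronic energy at ωB97X-D/def2-TZVP//B3LYP-D3(BJ)/def2-SVP in the gas phase. What does reaching the saddle point cost each partner? The electronic distortion energy of partner B at B3LYP-D3(BJ)/def2-SVP in the gas phase, 9.8 kcal/mol, is smaller than that of partner A, 19.0 kcal/mol. With the interaction included, the 19.0 kcal/mol of electronic energy to distort partner A, the 9.8 kcal/mol of electronic energy to distort partner B and the electronic interaction energy of -18.9 kcal/mol between them add up to the barrier of 9.9 kcal/mol in electronic energy above the separated molecules at B3LYP-D3(BJ)/def2-SVP in the gas phase. The height we asked about comes out as a 15.9 kcal/mol barrier above the separated molecules, in electronic energy at ωB97X-D/def2-TZVP//B3LYP-D3(BJ)/def2-SVP in the gas phase. The blind forecast of 14.0 kcal/mol for the barrier in electronic energy above the separated molecules at ωB97X-D/def2-TZVP//B3LYP-D3(BJ)/def2-SVP in the gas phase proved 1.9 kcal/mol too low, which counts as a hit.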